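The forecaster thought of two partners inside one molecule, a diene and an alkene. The drawn reaction runs as follows: `CCO[C:9](COC/[CH:7]=[CH:2]/[CH:1]=[CH2:3])=[CH2:4]>>CCO[C@@:9]12COC[C@H:7]1[CH:2]=[CH:1][CH2:3][CH2:4]2`.

As drawn, from left to right, this step is an intramolecular Diels-Alder reaction.

What can be read off the drawing? The diene spans C7, C2, C1 and C3. The alkene joins C9 to C4, and C9 carries an ethoxy group. A tether of a methylene, an ether oxygen and a methylene links C9 to C7. Two bonds form, C3-C4 and C7-C9. C1-C2 rises to a double bond, while C3-C1, C2-C7 and C4-C9 each drop to a single bond. The product holds a five-membered ring with one oxygen in it and a six-membered carbon ring with one double bond. The path in question is the trans one.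

The forecaster reasoned that C9 would be the harder end, since it would become a fully substituted carbon bearing both the ethoxy group and the tether. It reasoned that the ethoxy group would donate electron density and make C4 the nucleophilic end of the alkene. It expected C4 to pair naturally with C3, the unsubstituted end of the diene. The pull of the tether on C7 and C9 was thought to fall short of making up for this. The forecaster concluded that C3-C4 should be the shorter of the two forming bonds at the transition state and that C7-C9 should be the longer. The forecaster judged that the alkene and the plain diene would be poorly matched. It reasoned that the short tether and the trans arrangement would add to the barrier. The forecaster pictured a diene partly flattened into its cyclic shape and both new bonds under way at the saddle point, and it concluded that the transition state would be central.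

Each of those expectations needs a number of its own. Before any energy counts, its terms must be fixed: unless the sentence names something else, read every energy as electronic energy with zero-point energy at ωB97X-D/def2-TZVP on geometries from B3LYP-D3(BJ)/def2-SVP in the gas phase and every barrier as measured from the minimum at the reactant end of the path.

How high, then, is the climb to the saddle point? The calculation arrives at a 25.6 kcal/mol barrier above the minimum at the reactant end of the path, in electronic energy with zero-point energy at ωB97X-D/def2-TZVP//B3LYP-D3(BJ)/def2-SVP in the gas phase. The blind forecast of 28.0 kcal/mol for the barrier in electronic energy with zero-point energy above the minimum at the reactant end of the path at ωB97X-D/def2-TZVP//B3LYP-D3(BJ)/def2-SVP in the gas phase lies 2.4 kcal/mol over the calculated value.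

What does the whole step come to? Over the full path the calculation has a reaction energy that comes to -29.0 kcal/mol between the minima at the two ends of the path, in electronic energy with zero-point energy at ωB97X-D/def2-TZVP//B3LYP-D3(BJ)/def2-SVP in the gas phase. How many stages does the path need? The path has a single stage.

With the energies settled, the geometry has to be asked about. How far apart are the two carbons of the bond to the open diene end at the saddle point? The optimised structure has C3-C4 measuring 2.18 Å at the transition state. The forecast of 2.15 Å for C3-C4 is 0.03 Å shorter than the calculated value and counts as a hit.

And the pair tied by the tether? Here the geometry gives C7-C9 measuring 2.36 Å. The forecast of 2.45 Å for C7-C9 is 0.09 Å longer than the calculated value and counts as a hit.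

What do these bonds measure once made? The finished ring system has C3-C4 measuring 1.55 Å at the product end of the path and C7-C9 measuring 1.55 Å.

A distance alone leaves open how much bond is there, so a measure of bonding is needed. Two terms need fixing here: by bond order is meant the Wiberg bond order in the IAO basis, by charge the IAO charge, at B3LYP-D3(BJ)/def2-SVP. The bond order of C3-C4 at the transition state, 0.42, is larger than that of C7-C9, 0.24.

What has become of the bonds already present? Along the diene chain the calculation has a bond order of 1.37 for C1-C2 at the transition state, a bond order of 1.48 for C3-C1 and a bond order of 1.51 for C2-C7. On the alkene side stands a bond order of 1.43 for C4-C9.

One thing remains to be known: where along the path does this saddle point stand? C3-C4 has made 42% of its change in bond order, and C7-C9 has made 26% of its change in bond order. On average the two forming bonds stand at 34% of their change in bond order, and the step shows a synchronicity of 0.76 at the transition state. The blind forecast that the transition state would be central does not hold: the saddle point is early.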